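`CO[C:7]1=[CH:4][C:5](=O)[C@@H:9]1C`

For the step drawn below, which bonds change between which atoms, how high is its barrier, and what margin belongs on a further reaction of its class? A methoxy group sits on C7, a hydrogen on C4, a carbonyl oxygen on C5, and a hydrogen and a methyl group on C9, which is the one stereocentre of the reactant: `CO[C:7]1=[CH:4][C:5](=O)[C@@H:9]1C>>CO/[C:7]([CH:4]=[C:5]=O)=[CH:9]/C`. As drawn, from left to right, this step is an electrocyclic ring opening of a cyclobutenone to a vinylketene. The reactant is a ring of four carbons, C7, C4, C5 and C9. C7 and C4 share the ring's double bond. C4 stands between C7 and the carbonyl carbon C5 and carries a hydrogen as its one substituent. C9 stands between C5 and C7 and has four single bonds: to both of these ring neighbours, to its hydrogen and to its methyl group. The methoxy oxygen is attached directly to C7, the ring carbon opposite C5. All four ring bonds take part in the step. C5-C9 breaks, which opens the ring. C5-C4 rises to a double bond. C7-C9 rises to a double bond. C4-C7 drops to a single bond. The bonds to the methoxy group, the methyl group, the carbonyl oxygen and the hydrogens stay as drawn. In the open-chain product, C5 carries double bonds to both C4 and its oxygen, and C7 carries the methoxy group beside a new double bond to C9, whose stereocentre is gone. Both barriers count from the reactant at its lowest located minimum, at B3LYP-D3(BJ)/def2-SVP in the gas phase, with geometries and harmonic frequencies of that level; in this class one molecule passes through the saddle point. The energy that vibrations keep at absolute zero, the zero-point energy, differs between starting point and saddle point: that difference is added. This reaction's barrier: 27.3 kcal/mol in electronic energy, 25.6 kcal/mol with zero-point energy; the correction is -1.7 kcal/mol. Over 606 counted reactions of the class: a median of -1.7 kcal/mol, -1.9 kcal/mol to -1.5 kcal/mol for four in five. Taking 1.7 kcal/mol off the electronic barrier of each of these reactions gave the one with zero-point energy to within 0.2 kcal/mol in at least four cases in five: the margin to keep. Here: 25.6 kcal/mol with the median correction, 25.6 kcal/mol by the calculation: 0.0 kcal/mol apart, inside the margin.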